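Groups at the reacting atoms, read off the drawing `CC[C:7]1=[CH:6][CH2:5][N:8]=[N:2][C@@H:1]1C>>CC/[C:7]([CH:6]=[CH2:5])=[CH:1]\C.[N:8]#[N:2]`: C1 is a stereocentre with a methyl group and one hydrogen, C5 is a ring methylene, and C7, next to C1, carries an ethyl group. The step drawn here, read from left to right, is a retro-Diels-Alder loss of dinitrogen from a 3,6-dihydropyridazine to a diene. On the left stands one molecule, `CC[C:7]1=[CH:6][CH2:5][N:8]=[N:2][C@@H:1]1C`, a six-membered ring with two neighbouring nitrogens. N2 is bonded to C1, N8 to C5, and the two nitrogens share a double bond; the ring's other double bond is C6-C7. On the right stand two molecules: the open-chain diene `[CH2:5]=[CH:6]/[C:7](=[CH:1]/C)CC` and dinitrogen, `[N:8]#[N:2]`. No pair of atoms that was apart gets a new bond. C5-N8 and C1-N2 break. N2-N8 rises to a triple bond. C5-C6 and C7-C1 each rise to a double bond, and C6-C7 drops to a single bond. In the diene, C5 is the unsubstituted methylene end and C1 the end with the methyl group, its stereocentre gone. Both levels are run on one set of geometries, from B3LYP-D3(BJ)/def2-SVP; a reaction energy is the difference between the separate, relaxed molecules of the two sides; all energies are electronic energies in the gas phase. The reaction energy of this step is -35.1 kcal/mol at B3LYP/def2-SVP, -30.8 kcal/mol at B3LYP-D3(BJ)/def2-SVP: the reaction energy shifts by +4.3 kcal/mol. Among the 345 steps counted for this class, the shift has its median at +3.9 kcal/mol; +3.3 kcal/mol to +5.6 kcal/mol holds eight of ten; among those counted, this step lies inside that span. For a further step in this class, its reaction energy at B3LYP/def2-SVP plus 3.9 kcal/mol stands for the one at B3LYP-D3(BJ)/def2-SVP; the margin is 1.7 kcal/mol, that span's farthest reach from its median; what the margin covers is the shift's spread among the counted steps, not the error of either level. For this step the rule yields -35.1 kcal/mol plus 3.9 kcal/mol, that is -31.2 kcal/mol; at B3LYP-D3(BJ)/def2-SVP the calculation gives -30.8 kcal/mol; the difference, 0.4 kcal/mol, is inside the margin.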